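Start at the reactant end of the path, where every bond stands as drawn on the left. What do you have in front of you? Two molecules. One is `[BH3-:1][NH3+:3]`: boron B1 is joined to nitrogen N3, with a formal minus charge on B1 and a formal plus charge on N3. B1 carries three hydrogens, among them H1, and N3 carries three hydrogens, among them H3. The other is `COCC[C:6](C)=[O:7]`: carbon C6 has a double bond to oxygen O7, and it also carries a methyl group and a chain of two methylene groups that ends in a methoxy group.

Now look across the arrow. On the right you find `[BH2:1][NH2:3]` and `COCC[C@@H:6](C)[OH:7]`. B1 and N3 are still joined there, and C6 now carries the former H1 while O7 carries the former H3. So H1 has travelled from B1 to C6, and H3 has travelled from N3 to O7. Which bonds does that touch? Count them with me. Two bonds form, H3-O7 and H1-C6. Two bonds break, H3-N3 and B1-H1. And C6-O7 drops to a single bond. The methyl group and the chain on C6 appear nowhere in this list.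

The step drawn here, read from left to right, is a transfer of two hydrogens from an amine borane to a carbonyl group.

Two questions are open for you now. Where along the path does the transition state lie? And do the bonds change together, or one after the other? To answer them we need our terms straight. For the energies, unless something else is named, an energy here is an electronic energy at B3LYP-D3(BJ)/def2-SVP in the gas phase, and a barrier is counted from the complex of the two partners. For the bonds, by bond order is meant the Wiberg bond order in the IAO basis, by charge the IAO charge.

So, where is the transition state? The transition state comes at 44% of the stretch of the path in which the bonds change. Stop there and look at the two travelling hydrogens, each with an old neighbour and a new one. In the calculation, 44% into the stretch of the path in which the bonds change, the electronic energy at B3LYP-D3(BJ)/def2-SVP in the gas phase stands at 13.8 kcal/mol above the complex of the two partners; H3-O7 is 1.34 Å long (bond order 0.31), H1-C6 is 1.37 Å long (0.44), H3-N3 is 1.16 Å long (0.58), B1-H1 is 1.38 Å long (0.49). Read the four bonds in pairs, H1 between B1 and C6, and H3 between N3 and O7. Judged by how far the bond changes have come, the transition state is central.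

How high is this point? The climb on the path itself comes out as a barrier in electronic energy above the complex of the two partners at B3LYP-D3(BJ)/def2-SVP in the gas phase that comes to 13.8 kcal/mol. Beside it stands a barrier in electronic energy above the complex of the two partners at ωB97M-V/def2-TZVP//B3LYP-D3(BJ)/def2-SVP in the gas phase that comes to 17.3 kcal/mol.

Now the second question: one event or a sequence? Along the path the bonds change in one stage. Take the hydrogen that goes to carbon. At this saddle point, at the transition state, B1-H1 and H1-C6 are about equally far along. Now take the hydrogen that goes to oxygen: H3-O7 and H3-N3 are about equally far along at the transition state. You can also ask of each bond where along the path it passes its midpoint. For H1, B1-H1 is half changed at 44% of the stretch of the path in which the bonds change, and H1-C6 is half changed at 45% of that stretch. For H3, H3-O7 is half changed at 48% of that stretch, and H3-N3 is half changed at 48% of that stretch.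

Next, cross to the other side of the barrier and keep your eye on the same four bonds. Watch H1 with its neighbours B1 and C6, and H3 with its neighbours N3 and O7. On the computed path, 97% into the stretch of the path in which the bonds change, the electronic energy at B3LYP-D3(BJ)/def2-SVP in the gas phase stands at 6.2 kcal/mol below the complex of the two partners; H3-O7 is 0.97 Å long (bond order 0.80), H1-C6 is 1.11 Å long (0.86), H3-N3 is 1.90 Å long (0.07), B1-H1 is 1.88 Å long (0.07).

Mind you, the point at 97% of that stretch is not the path's end: its energy stands 7.4 kcal/mol above the minimum at the product end of the path. The step as a whole has a reaction energy of -13.6 kcal/mol in electronic energy between the minima at the two ends of the path at B3LYP-D3(BJ)/def2-SVP in the gas phase.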